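`N#CC[C:7](CC#N)=[S+:5][O-:9].FC(F)(F)C[C:4]#[CH:2]>>N#CC[C:7]1(CC#N)[S:5][O:9][C:4](CC(F)(F)F)=[CH:2]1`

`N#CC[C:7](CC#N)=[S+:5][O-:9].c1coc(C[C:4]#[CH:2])n1>>N#CC[C:7]1(CC#N)[S:5][O:9][C:4](Cc2ncco2)=[CH:2]1`

The pair shown is made of two reactions of a single class: from left to right as drawn, a 1,3-dipolar cycloaddition of a sulfine (a thiocarbonyl oxide) to an alkyne each time.

The single change between the two structures is one group: the trifluoromethyl member carries a trifluoromethyl group where the oxazol-2-yl member carries an oxazol-2-yl group, bound through the ring carbon that lies between the ring oxygen and the ring nitrogen. On the left-hand side of each reaction stand two separate molecules. One is the same sulfine in both members, with two cyanomethyl groups on C7, a double bond C7-S5 and O9 bound to S5, where S5 is formally positive and O9 formally negative. The other is a terminal alkyne, with hydrogen on C2 and a methylene carbon on C4. On the right-hand side stands one molecule, a five-membered ring of C7, S5, O9, C4 and C2, which bears no formal charges. Two bonds are new in it: C7-C2 forms, joining the terminal carbon of the alkyne to the sulfine carbon, and O9-C4 forms. The double bond C7-S5 drops to a single bond, and the triple bond C2-C4 is a double bond on the right-hand side. On both sides of each reaction the changed group is bound to the methylene carbon, and that methylene carbon is bound to C4, so the group stands one atom removed from an atom whose bonds change.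

Two reaction energies within 1.0 kcal/mol of each other are too close to call; otherwise the more negative one is named as the lower; only the medium changes; the reaction energies stay electronic and at B3LYP-D3(BJ)/def2-SVP; for both members the reaction energy is taken between the separate, relaxed molecules of the two sides, right-hand side less left-hand side; structures are not part of the comparison: reactants and products are the gas-phase ones in both media.

The trifluoromethyl member has a reaction energy of -66.9 kcal/mol in the gas phase, the oxazol-2-yl member one of -68.4 kcal/mol, so that the oxazol-2-yl member lies 1.5 kcal/mol lower.

For the reaction energy in a conductor-like polarizable continuum model of acetonitrile the calculation returns -61.9 kcal/mol for the trifluoromethyl member and -62.9 kcal/mol for the oxazol-2-yl member, 1.0 kcal/mol from each other: no lower member is named.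

The oxazol-2-yl member's reaction energy less the trifluoromethyl member's equals the energy of an exchange on paper, in which the oxazol-2-yl member's reaction runs forwards and the trifluoromethyl member's backwards.

From the gas phase to the conductor-like model of acetonitrile, +5.0 kcal/mol is the shift of the trifluoromethyl member's reaction energy and +5.5 kcal/mol that of the oxazol-2-yl member's; the difference reads -1.5 kcal/mol in the gas phase and -1.0 kcal/mol in the conductor-like model of acetonitrile and so changes by 0.5 kcal/mol.

Within the class (566 counted pairs from 461 reactions), the median shift of a reaction energy is 4.7 kcal/mol in size, the median change of a difference 0.5 kcal/mol; eight in ten differences change by 1.0 kcal/mol or less; 435 pairs can be ranked in the gas phase, and in the conductor-like model of acetonitrile the ranking is unchanged in 411, reversed in 1 and lost, as too close, in 23; this pair was itself counted.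

If the pair is a new one of this class, estimate the difference in the conductor-like model of acetonitrile by the one in the gas phase; eight times out of ten the two lie within 1.0 kcal/mol; the lower member stays the lower in 411 of 435 pairs that can be ranked; single reaction energies are shifted at least twice as much, 4.7 kcal/mol against 0.5 kcal/mol in the median; whether the continuum model is right in itself, these counts do not say.

In this pair the difference changes by 0.5 kcal/mol, within the rule's 1.0 kcal/mol; the ranking that can be given in the gas phase, with the oxazol-2-yl member lower, is too close to call in the conductor-like model of acetonitrile.

How often such an estimate holds was counted on some computed cases of the class; for further cases it may hold less often.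

A basis as small as def2-SVP describes oxidised sulfur poorly. The gas-phase reaction energies are better taken from ωB97M-V/def2-TZVP, which on the same geometries gives -55.8 kcal/mol for the trifluoromethyl member and -57.5 kcal/mol for the oxazol-2-yl member.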